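`CCC[C@H:5]([CH:6]=[CH2:1])[S:9][C:2]#[N:8]`

The ring in which the bonds change holds six atoms at the saddle point, S9, C2, N8, C1, C6 and C5, and the step that passes through it is drawn as `CCC[C@H:5]([CH:6]=[CH2:1])[S:9][C:2]#[N:8]>>CCC/[CH:5]=[CH:6]/[CH2:1][N:8]=[C:2]=[S:9]`.

Which bonds have to change? In the reactant, S9 is bonded to C5, the carbon that carries the propyl chain and the vinyl group, and also to C2, the carbon of the cyano group. In the product, N8 is bonded to C1, the end of a chain that now holds its double bond between C5 and C6. So N8-C1 forms and S9-C5 breaks. C2-S9 rises to a double bond, C5-C6 rises to a double bond, and C6-C1 drops to a single bond. N8-C2 is drawn as a triple bond in the reactant and as a double bond in the product. As drawn, from left to right, this step is a [3,3]-sigmatropic rearrangement of an allylic cyanate or thiocyanate to an isocyanate or isothiocyanate.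

Where do the structures come from? The saddle point and the minima on both sides were optimised at B3LYP-D3(BJ)/def2-SVP in the gas phase, and every other level named here is a single point on those geometries. Here the level is B3LYP-D3(BJ)/def2-SVP in the gas phase, energies are told in electronic energy and a barrier is measured from the reactant at its lowest located minimum, save where something else is named.

How high is the barrier at the geometry's own level? The step faces a barrier of 16.8 kcal/mol at B3LYP-D3(BJ)/def2-SVP in the gas phase, in electronic energy, above the reactant at its lowest located minimum.

What do the single points give for the barrier? One of them gives a barrier of 14.9 kcal/mol at B3LYP/6-31G(d)//B3LYP-D3(BJ)/def2-SVP in the gas phase, in electronic energy, above the reactant at its lowest located minimum. Next in line stands a barrier of 16.5 kcal/mol at B3LYP/def2-SVP//B3LYP-D3(BJ)/def2-SVP in the gas phase, in electronic energy, above the reactant at its lowest located minimum. The step then faces a barrier of 20.2 kcal/mol at PBE0-D3(BJ)/def2-TZVP//B3LYP-D3(BJ)/def2-SVP in the gas phase, in electronic energy, above the reactant at its lowest located minimum. Another single point brings a barrier of 23.8 kcal/mol at M06-2X/6-311+G(d,p)//B3LYP-D3(BJ)/def2-SVP in the gas phase, in electronic energy, above the reactant at its lowest located minimum. The remaining one brings a barrier of 24.4 kcal/mol at ωB97X-D/def2-TZVP//B3LYP-D3(BJ)/def2-SVP in the gas phase, in electronic energy, above the reactant at its lowest located minimum.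

Where does the product stand against the reactant? The optimised structures themselves have a reaction energy of -12.8 kcal/mol at B3LYP-D3(BJ)/def2-SVP in the gas phase, in electronic energy, between the reactant and the product, each at its lowest located minimum. The single points follow in the order used for the barriers, opening with a reaction energy of -13.8 kcal/mol at B3LYP/6-31G(d)//B3LYP-D3(BJ)/def2-SVP in the gas phase, in electronic energy, between the reactant and the product, each at its lowest located minimum. Next stands a reaction energy of -15.8 kcal/mol at B3LYP/def2-SVP//B3LYP-D3(BJ)/def2-SVP in the gas phase, in electronic energy, between the reactant and the product, each at its lowest located minimum. Then comes a reaction energy of -9.8 kcal/mol at PBE0-D3(BJ)/def2-TZVP//B3LYP-D3(BJ)/def2-SVP in the gas phase, in electronic energy, between the reactant and the product, each at its lowest located minimum. After it stands a reaction energy of -6.5 kcal/mol at M06-2X/6-311+G(d,p)//B3LYP-D3(BJ)/def2-SVP in the gas phase, in electronic energy, between the reactant and the product, each at its lowest located minimum. The remaining level has a reaction energy of -8.4 kcal/mol at ωB97X-D/def2-TZVP//B3LYP-D3(BJ)/def2-SVP in the gas phase, in electronic energy, between the reactant and the product, each at its lowest located minimum.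

How far does each barrier lie from the one at the geometry's own level? The levels keep their order here as well. Set against B3LYP-D3(BJ)/def2-SVP, B3LYP/6-31G(d)//B3LYP-D3(BJ)/def2-SVP lowers the barrier, counted from the reactant at its lowest located minimum, by 1.9 kcal/mol; both barriers are in electronic energy in the gas phase. Next, set against B3LYP-D3(BJ)/def2-SVP, B3LYP/def2-SVP//B3LYP-D3(BJ)/def2-SVP moves the barrier, counted from the reactant at its lowest located minimum, by 0.3 kcal/mol: the two values count as about the same; both barriers are in electronic energy in the gas phase. Then, set against B3LYP-D3(BJ)/def2-SVP, PBE0-D3(BJ)/def2-TZVP//B3LYP-D3(BJ)/def2-SVP raises the barrier, counted from the reactant at its lowest located minimum, by 3.4 kcal/mol; both barriers are in electronic energy in the gas phase. For the next single point, set against B3LYP-D3(BJ)/def2-SVP, M06-2X/6-311+G(d,p)//B3LYP-D3(BJ)/def2-SVP raises the barrier, counted from the reactant at its lowest located minimum, by 7.0 kcal/mol; both barriers are in electronic energy in the gas phase. And for the remaining one, set against B3LYP-D3(BJ)/def2-SVP, ωB97X-D/def2-TZVP//B3LYP-D3(BJ)/def2-SVP raises the barrier, counted from the reactant at its lowest located minimum, by 7.6 kcal/mol; both barriers are in electronic energy in the gas phase.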